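The bonds to be made and broken stand in the drawn reaction `C/[CH:9]=[C:3](/C)N.N[NH:4][CH3:2]>>C[CH:9]([C:3](C)(N)[NH:4]N)[CH3:2]`: C2-C9 and N4-C3 form, and C2-N4 breaks. The bonds that change in this step: a carbon-carbon bond forms, a carbon-nitrogen bond forms, a carbon-nitrogen bond breaks and a carbon-carbon double bond becomes a single bond; the members of its class, steps that start from two molecules, drawn from a public data set and recomputed here, share this pattern. The class takes in which changing bonds share an atom and leaves out all else in a structure; in size the members go up to 10 non-hydrogen atoms. One partner is an enamine: C3 and C9 share the double bond, C3 carries a methyl group and an amino group, and C9 carries a methyl group and one hydrogen. The other partner is methylhydrazine, in which N4 carries the methyl carbon C2, one hydrogen and a terminal amino group. C2 bears three hydrogens and has N4 as its sole heavy neighbour. The methyl carbon C2 passes from N4 to C9, and N4 takes up a bond to C3, the carbon that bears the amino group. C3-C9 drops to a single bond. At the saddle point the reacting atoms C2, N4, C3 and C9 form a ring of four atoms. New in the product are C2-C9 and N4-C3: C9 now bears two methyl groups, one hydrogen and C3; C3 bears a methyl group, an amino group, C9 and N4; and N4 bears C3, one hydrogen and the terminal amino group. Electronic energies in the gas phase, barriers from the separated molecules; both levels on geometries from B3LYP-D3(BJ)/def2-SVP. 83.2 kcal/mol at M06-2X/def2-TZVP, 81.6 kcal/mol at ωB97M-V/def2-TZVP: this step's barrier moves by -1.6 kcal/mol between the two. Its class, 217 steps computed alike, has a median of -0.9 kcal/mol for that change, with eight of ten from -2.0 kcal/mol to +0.2 kcal/mol: this step lies inside that span. The class moves by -0.9 kcal/mol in the median, by less than its allowance; on a single step the median may help or not; what carries over to a next step computed alike is the barrier at M06-2X/def2-TZVP plus the class's median, with an allowance of 1.1 kcal/mol, as an estimate of the barrier at ωB97M-V/def2-TZVP: in the class itself that held for eight of ten or more of the steps. This step's own barriers, 83.2 kcal/mol at M06-2X/def2-TZVP and 81.6 kcal/mol at ωB97M-V/def2-TZVP, differ by 1.6 kcal/mol; the class's median added gives a sum of 82.3 kcal/mol, 0.7 kcal/mol away: within the allowance. This step is one of the 217 steps counted.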